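Which bonds have to be made and broken in `COC(=O)[c:7]1nc[cH:8][n:6][n:9]1.c1ccc([C:5]#[CH:2])nc1>>COC(=O)[c:7]1nc[cH:8][cH:2][c:5]1-c1ccccn1.[N:6]#[N:9]`: what of C7-C5, C8-C2, C7-N9 and N6-C8? As drawn, from left to right, this step is a Diels-Alder reaction of a triazine or pyridazine with an alkyne in which dinitrogen leaves in the same kinetic step. From the saddle point the path followed at this level leads down to the aromatic ring and dinitrogen and passes the bicyclic adduct's geometry without stopping at a minimum.

You start on the left with `COC(=O)[c:7]1nc[cH:8][n:6][n:9]1`. What is it? A six-membered ring of three nitrogens and three carbons, in which N6 and N9 are neighbours. C7 stands between N9 and the third ring nitrogen and carries the methyl ester group. C8 is bonded to N6 and carries a hydrogen. The other reactant is `[CH:2]#[C:5]c1ccccn1`, a pyridine ring with an alkyne on the carbon next to the ring nitrogen. You will find C5 as the alkyne carbon attached to that ring, and C2 as the terminal alkyne carbon, which carries a hydrogen.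

And on the right? You see `COC(=O)[c:7]1nc[cH:8][cH:2][c:5]1-c1ccccn1`, a new pyridine ring made of C7, C5, C2, C8 and the remaining carbon and nitrogen of the old ring, with the other pyridine ring attached at C5. Beside it stands `N#N`, dinitrogen.

What is new on the product side? C7-C5 forms and C8-C2 forms, and the two alkyne carbons now occupy the ring positions of N6 and N9. What is gone? C7-N9 breaks and N6-C8 breaks. What becomes of the two nitrogens? N6-N9 rises to a triple bond in the departing molecule. And the alkyne? C5-C2, drawn as a triple bond on the left, is a bond of the new ring on the right.

The energies are electronic, in the gas phase; the geometries come from B3LYP-D3(BJ)/def2-SVP and stay the same at both levels; reaction energies are differences between the separate, relaxed molecules of the two sides. The reaction energy of this step is -103.1 kcal/mol at M06-2X/def2-TZVP, -104.9 kcal/mol at ωB97M-V/def2-TZVP: the reaction energy shifts by -1.8 kcal/mol. Within the class, over 156 counted steps, the median shift is -1.3 kcal/mol, with eight of ten between -2.0 kcal/mol and -0.8 kcal/mol; this step, one of those counted, lies inside that span. As to a further step of the class, the reaction energy at ωB97M-V/def2-TZVP is estimated as the one at M06-2X/def2-TZVP less 1.3 kcal/mol, usually to within 0.7 kcal/mol, as far as that span reaches from the median; the margin is on the shift between the two levels alone, not on how accurate either level is. This step by the rule: -103.1 kcal/mol less 1.3 kcal/mol comes to -104.4 kcal/mol; at ωB97M-V/def2-TZVP the calculation gives -104.9 kcal/mol, a gap of 0.5 kcal/mol, inside the margin.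

How often such an estimate holds was counted on some computed cases of the class; for further cases it may hold less often.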